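Let us put on the board what the forecaster could see, and what not. It saw the two reactants, `O[CH:2]=[CH2:4]` and `NN[CH:3]=O`, and the single product, `NN[C:3](=O)[CH2:4][CH2:2]O`. It was told which bonds change, and it was told the method and the medium. It saw no number of the calculation.

We read the drawings ourselves. C2 bears the hydroxyl group and is double-bonded to the methylene carbon C4. C3 is the carbonyl carbon of the other reactant, and it carries H3 and the hydrazine nitrogen. In the product C3 is attached to C4, and the former H3 is attached to C2. So C4-C3 forms, C2-H3 forms, C3-H3 breaks, and C2-C4 drops to a single bond. The reacting atoms C3, H3, C2 and C4 make a ring of four at the saddle point.

Now the forecaster's reasoning. The forecaster pictured a single four-centre addition, which it thought awkward for a thermal reaction. It reasoned that the hydroxyl oxygen would push electron density onto C4, so that C4 would attack the carbonyl carbon. It thought the same oxygen would steady positive character on C2, so that H3 could arrive there as a hydride-like hydrogen. It expected the nitrogen on the carbonyl group to blunt C3 somewhat. To the forecaster this polarity should make the climb cheaper than that of an unpolarised four-centre case. The forecaster judged the product to be the stabler side, so the saddle point should not come late. It also argued that the small ring would demand both bond changes at once, and it concluded that the transition state would be central. It guessed a stretched C3-H3 and a carbon-carbon contact that would still be long.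

We turn to the geometry. The calculation gives C2-H3 at 1.76 Å and C4-C3 at 1.63 Å and C3-H3 at 1.23 Å at the transition state. For what stands behind the bond orders, the charges are IAO charges and the bond orders are of Wiberg's kind, in the IAO basis, at B3LYP-D3(BJ)/def2-SVP on the data set's geometries. The calculation gives a bond order of 0.78 for C4-C3 at the transition state, beside a bond order of 0.65 for C3-H3 and a bond order of 0.20 for C2-H3. On how far each has come: C4-C3 has made 82% of its change in bond order, and C3-H3 has made 27% of its change in bond order. For the hydrogen's new partner, C2-H3 has made 21% of its change in bond order. The guess that both bond changes would come at once does not hold: C4-C3 is well ahead of the hydrogen transfer. Over the three, on average the three forming and breaking bonds stand at 43% of their change in bond order. The charges come out as C4 with a charge of -0.33 e, C3 with a charge of 0.30 e and C2 with a charge of 0.21 e. The hydrogen itself appears as H3 with a charge of 0.03 e.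

How high does this saddle point stand? One convention before we write an energy: energies are given in electronic energy at B3LYP-D3/TZVP in the gas phase, unless something else is named, and a barrier is counted from the separate reactants, each as the data set optimised it on its own. Bond orders and charges are ours, at B3LYP-D3(BJ)/def2-SVP on the geometries of the RGD1 data set; the energies are that set's own, at B3LYP-D3/TZVP; the set assigned the saddle point to this reaction with a trained classifier, and it reports no path followed from it at a DFT level. The calculation gives a barrier of 64.2 kcal/mol in electronic energy at B3LYP-D3/TZVP in the gas phase (above the separate reactants, each as the data set optimised it on its own). Between the two sides it gives a -27.0 kcal/mol reaction energy in electronic energy at B3LYP-D3/TZVP in the gas phase (between the molecules of the two sides, each as the data set optimised it on its own). For the way back it gives a 91.2 kcal/mol reverse barrier in electronic energy at B3LYP-D3/TZVP in the gas phase (above the product as the data set optimised it on its own).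

Now we go down the board item by item. On the height: the blind forecast of 42.0 kcal/mol for the barrier in electronic energy at B3LYP-D3/TZVP in the gas phase (above the separate reactants, each as the data set optimised it on its own) lies 22.2 kcal/mol under the calculated value. On the new carbon-carbon bond: the blind forecast of 2.10 Å for C4-C3 at the transition state is 0.47 Å longer than the calculated value. On the bond from C3 to the hydrogen: the forecast of 1.40 Å for C3-H3 is 0.17 Å longer than the calculated value. On the look of the saddle point: the blind forecast that the transition state would be central holds: the saddle point is central.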